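`[H]/N=[CH:8]\C.C=[CH:6][N:3](N)N`

Four atoms make up the ring at the saddle point of this step, C8, H8, C6 and N3, in `[H]/N=[CH:8]\C.C=[CH:6][N:3](N)N>>[H]/N=[C:8](\C)[N:3](N)N.C=[CH2:6]`. A class here gathers steps in which the same bonds change; in this step a carbon-hydrogen bond forms, a carbon-nitrogen bond forms, a carbon-hydrogen bond breaks and a carbon-nitrogen bond breaks; its fellow members are steps that start from two molecules, from a public data set, recomputed here. The sorting looks at the changing bonds and at which of them share an atom, at nothing beyond in the molecules; the members hold up to 9 non-hydrogen atoms. One molecule, `[H]/N=[CH:8]\C`, is the imine of acetaldehyde. Its carbon C8 is double-bonded to a nitrogen that carries one hydrogen, and C8 also bears a methyl group and the hydrogen H8. The other molecule, `C=[CH:6][N:3](N)N`, is a chain of three nitrogens with a vinyl group on the central one. That central atom is N3: its two nitrogen neighbours are amino groups, and its third bond goes to C6. C6 is the inner carbon of the vinyl group, holding one hydrogen of its own and a double bond to a methylene end. On the hydrogen's side, C8-H8 breaks and H8-C6 forms. On the nitrogen's side, N3-C6 breaks and C8-N3 forms. In `[H]/N=[C:8](\C)[N:3](N)N`, C8 bears N3 with its two amino groups where H8 stood. The other product, `C=[CH2:6]`, is ethene, with the former H8 on C6 where N3 stood. The two barriers are taken from the separated molecules; one level serves throughout, B3LYP-D3(BJ)/def2-SVP, for geometries and harmonic frequencies too; free energies are for ideal gases at 1 atm each, 298.15 K; in this class two molecules meet at the saddle point. To the electronic barrier are added the changes in zero-point energy and thermal enthalpy and the entropy term, which is minus the temperature times the change in entropy. In free energy the barrier of this step reads 79.9 kcal/mol, in electronic energy 68.2 kcal/mol: they differ by the correction, +11.7 kcal/mol. +14.2 kcal/mol is the entropy term by itself: where two molecules moved and turned freely, one unit does so at the saddle point, and the rest has become vibration. In the 60 steps counted for this class the median correction is +11.3 kcal/mol, four in five from +8.1 kcal/mol to +12.3 kcal/mol; this step's correction lies inside that range. An estimate for a further step of the class: its electronic barrier and 11.3 kcal/mol on top, give or take 3.2 kcal/mol; at least four counted steps in five bear that out. Tried on this step: 68.2 kcal/mol and 11.3 kcal/mol add up to 79.5 kcal/mol; the calculation gives 79.9 kcal/mol: 0.4 kcal/mol off, inside the margin.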